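How high is the barrier for turning this amide? Here is the drawing: `c12c(c(ccc2)NC(Nc2[c:6]([C:7](=[O:5])[N:3]3[CH2:4]C[S+](C[CH2:2]3)[O-])[cH:1]c(C(C)(C)C)s2)=O)cccc1`. The moving part is C7-N3, the bond from carbonyl carbon C7 to ring nitrogen N3. N3 belongs to a saturated ring with C2, C4 and a sulfoxide sulfur, and C7 sits on C6 of a thiophene. The thiophene also carries a urea with a naphthyl group on the carbon beside C6, and a tert-butyl group on the carbon beside C1. No bond forms or breaks: this is a turn about the bond from carbon to nitrogen of a tertiary amide. A blind forecast came ahead of any calculation, from the drawing and the motion alone. Both energies and geometries were taken from the neural network potential OrbMol v2.

The forecaster began with the nitrogen lone pair feeding the carbonyl, reasoned that the turn broke this overlap, and pictured N3 going pyramidal at the saddle, its ring plane roughly perpendicular to the carbonyl plane. The electron-rich thiophene, it judged, competed with N3 for the carbonyl and took the barrier down somewhat, as in aromatic amides. Against that, it gave the urea hydrogen a hydrogen bond to O5, which polarised the carbonyl, held it near the thiophene plane and nudged the barrier back up, and it had this contact survive the whole motion, with the carbonyl staying in place while the nitrogen ring turned. It dismissed the sulfoxide as a weak withdrawing group with little net effect. It had C2 and C4 brushing the C1 side and O5 during the turn, with the saddle relieving most of that crowding, and it called the ends almost equal, apart from the sulfoxide orientation. With nothing around the molecule to stabilise its polar ground state, it settled on its barrier and on a stretched axis at the saddle.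

Now the calculation. The potential aims to copy ωB97M-V in def2-TZVPD. The side of O5 is held by C4 in the first minimum and by C2 in the second minimum. The torsion O5-C7-N3-C2 moves from about 150° in the first minimum to 61° in the transition structure and to about 5° in the second minimum, and the torsion O5-C7-N3-C4 passes from about -5° in the first minimum to -61° at the saddle and to about -145° in the second minimum. At the saddle point both groups on N3 lean toward O5, one on each face of the carbonyl plane. C7-N3 is 1.37 Å in the first minimum, 1.44 Å at the saddle point and 1.37 Å in the second minimum. The total of the bond angles around N3 is 355° in the first minimum, about 330° in the transition state and 355° in the second minimum. C7-C6 reads 1.44 Å in the transition state, against 1.47 Å in the first minimum and 1.47 Å in the second minimum. C6-C7 turns as well on the way: the twist about C6-C7 (zero when flat) goes from about 30° in the first minimum to about 0° at the saddle and to about 30° in the second minimum.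

The measure is gas-phase electronic energy, from the starting minimum. The answer to my opening question is a climb of 9.8 kcal/mol to the saddle point. The barrier comes from one initial conformer. End minus start comes to 0.1 kcal/mol, and the two count as level. C4 and C2 are alike in the drawing, so any gap between the ends comes from the shape of the rest. The guess of 15.0 kcal/mol for the barrier ended up 5.2 kcal/mol too high. Just one of the two ways over the top was followed. The forecast of 1.44 Å for the axis at the transition state met the computed value.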